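In `COC(=O)[C@@]1(SC)C[C@H:9]2[N:5]=[N:1][C@:3]1(C)[N:8]=[N:7]2>>COC(=O)[C@@]1(SC)C[CH:9]=[N:5][N:1]=[C:3]1C.[N:7]#[N:8]`, C3 bears a methyl group and is bonded to a quaternary ring carbon that carries a methyl ester group and a methylthio group, while C9 bears one hydrogen and is bonded to a ring methylene group attached to that same quaternary carbon. The step drawn here, read from left to right, is a retro-Diels-Alder loss of dinitrogen from the bicyclic adduct of an azine and an alkene. C3 and C9 are the two bridgeheads of the reactant `COC(=O)[C@@]1(SC)C[C@H:9]2[N:5]=[N:1][C@:3]1(C)[N:8]=[N:7]2`, and three bridges of two atoms each join them: N1 and N5, linked by a double bond; N8 and N7, also linked by a double bond; and the quaternary carbon with the methylene group. Any two of these bridges, taken with the bridgeheads, make a six-membered ring. Two bonds break, C3-N8 and N7-C9, and N8-N7 rises to a triple bond, which releases these two nitrogen atoms as `N#N`. The other product, `COC(=O)[C@@]1(SC)C[CH:9]=[N:5][N:1]=[C:3]1C`, has a single six-membered ring. In it, C3-N1 and C9-N5 each rise to a double bond, and N5-N1, which links them, drops to a single bond. C3 now bears the methyl group and the quaternary carbon besides N1, and C9 bears its hydrogen and the methylene group besides N5. Electronic energies in the gas phase, barriers from the reactant at its lowest located minimum; both levels on geometries from B3LYP-D3(BJ)/def2-SVP. 8.4 kcal/mol at B3LYP-D3(BJ)/def2-SVP, 7.1 kcal/mol at B3LYP-D3(BJ)/def2-TZVP: this step's barrier moves by -1.3 kcal/mol between the two. Over 376 steps of the class, computed alike, that change has a median of -1.3 kcal/mol; its middle eight tenths run from -1.5 kcal/mol to -1.1 kcal/mol: this step lies inside that span. The barrier at B3LYP-D3(BJ)/def2-TZVP of a next step computed alike is estimated by its barrier at B3LYP-D3(BJ)/def2-SVP with the class's median added, give or take 0.2 kcal/mol: the sum lay that near in eight of ten or more of the steps counted. Left as it stands, this step's 8.4 kcal/mol at B3LYP-D3(BJ)/def2-SVP lies 1.3 kcal/mol from its barrier at B3LYP-D3(BJ)/def2-TZVP; adding the median gives 7.1 kcal/mol and leaves 0.0 kcal/mol: within the allowance. The 376 steps counted include this step.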